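Which bonds change in this step, and what stands on each side of it?

The bonds that have to break in `C[C:6]1=[CH:1][CH:5]=[C:3](Cl)[CH2:10][S:9](=O)(=O)[CH2:8]1>>C[C:6](/[CH:1]=[CH:5]\[C:3](Cl)=[CH2:10])=[CH2:8].O=[S:9]=O` are C10-S9 and C8-S9. As drawn, from left to right, this step is a cheletropic loss of sulfur dioxide from a 2,7-dihydrothiepine 1,1-dioxide to a hexa-1,3,5-triene whose middle double bond is cis along the chain.

The reactant, `C[C:6]1=[CH:1][CH:5]=[C:3](Cl)[CH2:10][S:9](=O)(=O)[CH2:8]1`, is a seven-membered ring holding one sulfur atom with two oxygens on it. The carbons bonded to that sulfur, C8 and C10, are methylene carbons with two hydrogens each. The ring's two double bonds are drawn between C1 and C6 and between C3 and C5. The product side holds two molecules: the open-chain triene `[CH2:8]=[C:6](C)/[CH:1]=[CH:5]\[C:3](=[CH2:10])Cl` and sulfur dioxide, `O=[S:9]=O`, which contains S9. No sigma bond forms between atoms that were unbonded in the ring; the new bonding lies between neighbours along the carbon chain. C10-C3 rises to a double bond, and C6-C8 rises to a double bond. These are the two end double bonds of the triene, with C10 and C8 as its methylene ends. C5-C1 rises to a double bond at the centre of the chain. C3-C5 drops to a single bond, and C1-C6 drops to a single bond. C3 bears the chlorine and C6 bears the methyl group, each of them on a carbon of an end double bond.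

Geometries, harmonic frequencies and energies are all computed at B3LYP-D3(BJ)/def2-SVP in the gas phase; in this class one molecule becomes two; a reaction energy here is the product side's energy less the reactant side's, taken between the separate, relaxed molecules of the two sides; free energies are for ideal gases at 298.15 K, each species at 1 atm. This step's reaction energy: 18.6 kcal/mol in electronic energy, 0.5 kcal/mol in free energy; the correction is -18.1 kcal/mol. One molecule ends as two, so vibration has turned into free motion: the entropy term alone comes to -15.3 kcal/mol; the rest of the correction, -2.8 kcal/mol, is zero-point energy and thermal enthalpy. Leaving the class aside and counting all 8,144 computed steps in which one molecule becomes two, none larger than 24 non-hydrogen atoms, the middle one of the corrections is -15.1 kcal/mol; four in five stay between -17.1 kcal/mol and -13.3 kcal/mol; so a step of no known class is estimated by its electronic reaction energy less 15.1 kcal/mol, with 2.0 kcal/mol as the margin. The margin is too narrow for some kinds of splitting, though, which take off about 18 kcal/mol. Within the class, over 137 counted steps, the correction has its median at -18.0 kcal/mol; -18.7 kcal/mol to -17.6 kcal/mol holds four of five; the step told here stands inside that range. The finer rule puts the reaction energy in free energy of a further step of the class at its electronic reaction energy less 18.0 kcal/mol, margin 0.7 kcal/mol (how far that range reaches from its median); the two margins come from how far the corrections scatter; the error of the level itself is in neither. Worked on this step, the rule by the count of molecules gives 3.5 kcal/mol; computed: 0.5 kcal/mol; 3.0 kcal/mol apart, outside the count's margin of 2.0 kcal/mol. With the class's median instead, 18.6 kcal/mol less 18.0 kcal/mol makes 0.6 kcal/mol, 0.1 kcal/mol away from the computed 0.5 kcal/mol, inside the class's margin of 0.7 kcal/mol; here the class's rule comes nearer.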